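The propanoyl member: `CCC(=O)[C:4]1=[CH:6][O:1][C:7]1(C)C>>CCC(=O)[C:4]([CH:6]=[O:1])=[C:7](C)C`. The pentafluorophenyl member: `C[C:7]1(C)[O:1][CH:6]=[C:4]1c1c(F)c(F)c(F)c(F)c1F>>C[C:7](C)=[C:4](c1c(F)c(F)c(F)c(F)c1F)[CH:6]=[O:1]`.

The pair shown is made of two reactions of a single class: from left to right as drawn, a four-electron ring opening of a 2H-oxete each time.

One change separates the two: the group on C4 is propanoyl in the propanoyl member and pentafluorophenyl in the pentafluorophenyl member. Left-hand side, each time: a four-membered ring of one oxygen and three carbons, with a carbon-carbon double bond in it and two methyl groups on the saturated ring carbon. In ring order the atoms are O1, C6, C4, C7, and the double bond lies between C6 and C4. Right-hand side, each time: a molecule with no oxete ring, where C6 and O1 make up an aldehyde group on C4. Now the bonds, the same for both members. O1-C7 is lost, and it is the one bond drawn as breaking. O1-C6 rises to a double bond. C4-C7 rises to a double bond. C6-C4 drops to a single bond. The changed group is bonded to C4 on both sides: through its carbonyl carbon in the propanoyl member, through a ring carbon in the pentafluorophenyl member, whose other five ring carbons each carry fluorine. So it stands directly on an atom whose bonds change, next to C6 and C7. The right-hand side of the propanoyl member has two carbonyl groups on C4, the propanoyl one and the aldehyde.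

Both reaction energies are defined alike: the difference between the reactant and the product, each at its lowest located minimum, with the left-hand side subtracted; lower means more negative or less positive, and a lower member is named only where the two differ by more than 1.0 kcal/mol; reactants and products keep their gas-phase structures, and the solvent model is applied to these in a single-point calculation; the level B3LYP-D3(BJ)/def2-SVP and electronic energy are common to the four reaction energies.

The propanoyl member's reaction energy in the gas phase amounts to -16.0 kcal/mol, the pentafluorophenyl member's to -17.4 kcal/mol; the pentafluorophenyl member's reaction energy is the lower of the two, by 1.4 kcal/mol.

For the reaction energy in a conductor-like polarizable continuum model of toluene the calculation returns -16.5 kcal/mol for the propanoyl member and -18.3 kcal/mol for the pentafluorophenyl member, so that the pentafluorophenyl member lies 1.8 kcal/mol lower.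

The difference, the pentafluorophenyl member's reaction energy less the propanoyl member's, is itself a reaction energy: that of a formal exchange, the pentafluorophenyl member's reaction run forwards and the propanoyl member's run backwards.

The shifts from the gas phase to the conductor-like model of toluene are -0.5 kcal/mol (the propanoyl member) and -0.9 kcal/mol (the pentafluorophenyl member); with its sign, the difference is -1.4 kcal/mol before and -1.8 kcal/mol after the change, 0.4 kcal/mol apart.

From 264 reactions of this class 368 pairs were formed and counted: a reaction energy shifts by 0.5 kcal/mol in the median, a difference by 0.3 kcal/mol (sizes only); eight in ten differences change by 0.6 kcal/mol at most; 303 pairs can be ranked in the gas phase, and in the conductor-like model of toluene the ranking is unchanged in 295, reversed in none and lost, as too close, in 8; this pair is part of that count.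

For a pair of the class that was not counted, take the difference as it stands in the gas phase and use that value in the conductor-like model of toluene: eight pairs out of ten stay within 0.6 kcal/mol; of the 303 ranked pairs the ranking survives in 295; the 0.3 kcal/mol of a difference compares with 0.5 kcal/mol for a reaction energy on its own: larger, though not double; the 0.6 kcal/mol reflects how the differences scatter, not how accurate the continuum model is.

Carried over unchanged, this pair's difference would be off by 0.4 kcal/mol, within the 0.6 kcal/mol allowed; in the gas phase as in the conductor-like model of toluene, the lower reaction energy belongs to the pentafluorophenyl member.

How often such an estimate holds was counted on some computed cases of the class; for further cases it may hold less often.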